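Start with what you can read straight off the drawing. Here is the acetoxymethyl member: `C[C:7]([CH:5]=[CH2:1])=[CH2:2].CC(=O)OC[CH:4]=[O:8]>>CC(=O)OC[C@@H:4]1[CH2:1][CH:5]=[C:7](C)[CH2:2][O:8]1`. And here is the difluoromethyl member: `C[C:7]([CH:5]=[CH2:1])=[CH2:2].FC(F)[CH:4]=[O:8]>>C[C:7]1=[CH:5][CH2:1][C@H:4](C(F)F)[O:8][CH2:2]1`. The diene is the same in both, with a methyl group on C7, and its end carbons C1 and C2 meet the aldehyde carbon C4 and the aldehyde oxygen O8. Two bonds form, C1-C4 and C2-O8, and a ring of six atoms closes. What has been changed? Only the group on C4, an atom that gains a bond. In one member C4 carries the acetoxymethyl group, whose ester oxygen stands one carbon away from C4; in the other it carries the difluoromethyl group, with two fluorine atoms on the carbon next to C4.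

What would you predict from these structures alone? The forecaster reasoned that the diene would supply the electrons and the carbonyl would accept them. It reasoned that the barrier should fall as C4 became a better acceptor. The forecaster expected a weak pull from the remote ester oxygen. The forecaster expected the two fluorine atoms to lower the acceptor orbital markedly. The forecaster concluded that the difluoromethyl member would have the lower barrier, and it guessed a figure for the gap.

The level is ωB97M-V/def2-TZVP//B3LYP-D3(BJ)/def2-SVP in the gas phase, the energies are given in electronic energy and a barrier is counted from the separated molecules, unless something else is named. As for the order of the two members, the blind forecast that the difluoromethyl member would have the lower barrier holds: the barrier in electronic energy above the separated molecules at ωB97M-V/def2-TZVP//B3LYP-D3(BJ)/def2-SVP in the gas phase for the acetoxymethyl member, 24.8 kcal/mol, is higher than that for the difluoromethyl member, 19.7 kcal/mol. The blind forecast of 2.5 kcal/mol for the gap by which the difluoromethyl member would lie below the other, both barriers taken in electronic energy above the separated molecules at ωB97M-V/def2-TZVP//B3LYP-D3(BJ)/def2-SVP in the gas phase, came out 2.6 kcal/mol too small. Member against member, the barrier in electronic energy above the separated molecules at ωB97M-V/def2-TZVP//B3LYP-D3(BJ)/def2-SVP in the gas phase of the acetoxymethyl member lies 5.1 kcal/mol above that of the difluoromethyl member.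

Now look at each transition state. Charges are IAO charges and bond orders are Wiberg bond orders in the IAO basis, at B3LYP-D3(BJ)/def2-SVP. The group sits on C4, and C4 gets its new bond in C1-C4. Which of the two forming bonds has come further in the difluoromethyl member? At the transition state of the difluoromethyl member, C1-C4 is further along than C2-O8. How evenly do the two bonds change? The synchronicity at the transition state of the acetoxymethyl member, 0.84, is larger than that at the transition state of the difluoromethyl member, 0.78. What charge sits on C4, the atom that carries the group? The charge on C4 at the transition state of the difluoromethyl member, 0.13 e, is more negative than that at the transition state of the acetoxymethyl member, 0.16 e. Turning to the overall progress and the other reacting atoms, the two members are about the same in the mean share of their change in bond order that the two forming bonds have made, the charge on C1, the charge on C2 and the charge on O8, all at the transition state.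

Where does the step end? The reaction energy in electronic energy between the separate, relaxed molecules of the two sides at ωB97M-V/def2-TZVP//B3LYP-D3(BJ)/def2-SVP in the gas phase for the acetoxymethyl member, -28.4 kcal/mol, is higher than that for the difluoromethyl member, -34.4 kcal/mol. Finally, for the same two transition states at the level of the geometries, the barrier in electronic energy above the separated molecules at B3LYP-D3(BJ)/def2-SVP in the gas phase for the difluoromethyl member, 12.7 kcal/mol, is lower than that for the acetoxymethyl member, 18.3 kcal/mol.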